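`C[N:8]=[N+:4]=[N-:9].C[C:5]([N+](=O)[O-])=[CH2:1]>>C[N:8]1[N:4]=[N:9][C@:5](C)([N+](=O)[O-])[CH2:1]1`

`Clc1ccccc1[N:8]=[N+:4]=[N-:9].C[C:5]([N+](=O)[O-])=[CH2:1]>>C[C@:5]1([N+](=O)[O-])[N:9]=[N:4][N:8](c2ccccc2Cl)[CH2:1]1`

The two reactions drawn here belong to one class: read from left to right, each is a 1,3-dipolar cycloaddition of an azide to an alkene.

One thing changes between the two drawings: the group on N8. In the methyl member N8 carries a methyl group, and in the 2-chlorophenyl member it carries a benzene ring with a chlorine on the ring carbon next to the one bonded to N8. That group sits directly on an atom that takes on a new bond.

Everything else is the same in both members. The azide is an unbranched chain of three nitrogens: N8 at one end, N4 in the middle with a formal plus charge, and N9 at the other end with a formal minus charge. The alkene partner is the same molecule each time: C5 carries a methyl group and a nitro group, and C1 is a bare methylene end, joined to C5 by the double bond.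

Two bonds form: N8-C1, which ties the substituted nitrogen to the methylene end, and N9-C5, which ties the other end of the azide to the carbon with the nitro group. No bond breaks. C1-C5 drops to a single bond. N8-N4 drops to a single bond.

Each product is a five-membered ring of three nitrogens and two carbons, with its double bond between N4 and N9. C5 is a stereocentre bearing the methyl and nitro groups, C1 is a ring methylene, and N8 still holds the group that tells the two members apart.

Two barriers that lie 1.0 kcal/mol or less apart count as too close to call; each structure is optimised at B3LYP-D3(BJ)/def2-SVP, and the harmonic frequencies are computed on it at the same level; the barriers are given at B3LYP-D3(BJ)/def2-SVP, in the gas phase, all of them; both members' barriers are counted from the separated molecules; a free energy here means 298.15 K and an ideal gas at 1 atm for every molecule; the free energy, unlike the electronic energy, counts that two separate molecules give up free motion to reach one saddle point.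

For the methyl member the barrier in electronic energy is 10.1 kcal/mol, for the 2-chlorophenyl member it is 10.7 kcal/mol: the two lie 0.6 kcal/mol apart, too close to call.

The methyl member's barrier stands at 24.3 kcal/mol and the 2-chlorophenyl member's at 25.4 kcal/mol in free energy; the methyl member's is the lower by 1.1 kcal/mol.

Going from electronic energy to free energy, the barrier of the methyl member moves by +14.2 kcal/mol, that of the 2-chlorophenyl member by +14.7 kcal/mol: the gap (the 2-chlorophenyl member's barrier less the methyl member's) goes from +0.6 kcal/mol to +1.1 kcal/mol and so moves by 0.5 kcal/mol.

For the 490 pairs counted in this class, which 505 reactions make up, a gap moves by 0.5 kcal/mol in the median where a barrier moves by 13.8 kcal/mol (sizes alone), and by 1.0 kcal/mol or less in eight pairs of ten; where the gap is called in electronic energy, in 278 pairs, the order holds in free energy in 222, turns in none and is too close to call in 56; this pair is among those counted.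

If a further pair of this class is in question, the estimate of the gap in free energy is the gap in electronic energy, to within 1.0 kcal/mol in eight cases of ten; the barriers themselves move at least twice as far: 13.8 kcal/mol in the median against 0.5 kcal/mol; these numbers leave aside how near the harmonic treatment comes to the truth.

Worked on this pair: a move of 0.5 kcal/mol, within the allowance of 1.0 kcal/mol; and an order that cannot be called in electronic energy is called in free energy: the lower barrier is the methyl member's.

How often such an estimate holds was counted on some computed cases of the class; for further cases it may hold less often.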